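The ring of atoms in which the bonds change belongs to this step: `C[CH2:7][C@H:5](C(F)(F)F)[O:2][C:3](C)=[O:8]>>C/[CH:7]=[CH:5]/C(F)(F)F.C[C:3](=[O:2])[OH:8]`. As drawn, from left to right, this step is an ester pyrolysis (syn elimination of an acid from a carboxylic or carbonic ester). At the saddle point that ring holds six atoms: H7, C7, C5, O2, C3 and O8.

The reactant, `C[CH2:7][C@@H:5]([O:2][C:3](C)=[O:8])C(F)(F)F`, is a single molecule with no ring drawn in it, an ester of acetic acid. C3 is the carbonyl carbon of the ester group: it carries a methyl group, a double bond to O8 and a single bond to O2. O2 links C3 to C5. C5 is a stereocentre, drawn with a defined configuration, and it bears O2, one hydrogen, the trifluoromethyl group and C7. C7 is a methylene carbon: it bears H7, a second hydrogen, a methyl group and C5. O8 bears no hydrogen in the reactant, and H7 is bonded to C7 alone.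

Six bonds change in this step. H7-C7 breaks and H7-O8 forms. C5-O2 breaks. C7-C5 rises to a double bond. O2-C3 rises to a double bond, and C3-O8 drops to a single bond. The methyl group on C3, the methyl group on C7 and the trifluoromethyl group on C5 keep their bonds.

The step gives two molecules. New in `C/[CH:7]=[CH:5]/C(F)(F)F` is the double bond C7-C5, with the methyl group on C7 and the trifluoromethyl group on C5 drawn on opposite sides of it; C5 now bears one hydrogen, the trifluoromethyl group and that double bond. New in `C[C:3](=[O:2])[OH:8]`, acetic acid, is the O8-H7 bond, and O2 is now the carbonyl oxygen on C3.

B3LYP-D3(BJ)/def2-SVP for energies, geometries and harmonic frequencies alike, an ideal gas at 298.15 K and 1 atm; in this class one molecule passes through the saddle point, and barriers count from the reactant at its lowest located minimum. From electronic to Gibbs free energy a barrier adds three changes: zero-point energy, thermal enthalpy, and entropy times minus the temperature. 51.4 kcal/mol in electronic energy, 46.6 kcal/mol in free energy: a correction of -4.8 kcal/mol. One molecule keeps its translation and nearly all its rotation: the entropy term alone comes to -0.1 kcal/mol. In the 208 reactions counted for this class the median correction is -4.8 kcal/mol, four in five from -5.8 kcal/mol to -3.8 kcal/mol; here it lies inside that range. Taking 4.8 kcal/mol off the electronic barrier of each of these reactions gave the one in free energy to within 1.0 kcal/mol in at least four cases in five: the margin to keep. For this reaction the median correction gives 46.6 kcal/mol, the computed barrier 46.6 kcal/mol: a gap of 0.0 kcal/mol, inside the margin.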